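Read as drawn, the reaction `COC(C[C@:1](C)([CH3:5])[Se@:4](C)=[O:9])OC>>COC(C[C:1](C)=[CH2:5])OC.C[Se:4][OH:9]` starts from a carbon, C1, that carries the selenium atom Se4, two methyl groups and a methylene leading on to a carbon with two methoxy groups. One of the two methyl groups is C5, and H5 is one of its hydrogens. Se4 carries a methyl group of its own and the oxygen O9.

The step drawn here, read from left to right, is a selenoxide syn elimination.

One bond forms, H5-O9, and two bonds break, H5-C5 and C1-Se4. C5-C1 rises to a double bond, and Se4-O9 drops to a single bond. The fragments leave as the alkene `[CH2:5]=[C:1](C)CC(OC)OC` and as `C[Se:4][OH:9]`, which carries the former H5 on O9.

What might be expected from these structures alone? The forecaster reasoned that C1-Se4 would be a weak bond at a carbon with three carbon substituents. It expected the cyclic arrangement to bring O9 close to H5 with ease. The forecaster guessed a figure for the barrier from these two points.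

A word on the measures used for the bonds: charges are IAO charges and bond orders are Wiberg bond orders in the IAO basis, at B3LYP-D3(BJ)/def2-SVP.

The forecaster reasoned that O9 would pull H5 along as C1-Se4 lengthened. It also guessed a length for each of the two bonds to hydrogen. The forecaster judged that H5-O9 would still be stretched at the transition state, and it judged that H5-C5 would be weakened by then. The forecaster concluded that H5-C5 would be further along than H5-O9 in fractional change of bond order.

The optimised transition state shows 1.31 Å for H5-O9 and 1.31 Å for H5-C5 and 2.57 Å for C1-Se4 at the transition state. For comparison, the reactant has H5-C5 measuring 1.10 Å at the reactant end of the path and C1-Se4 measuring 2.07 Å. The product side has H5-O9 measuring 0.97 Å at the product end of the path.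

As for the distance between hydrogen and oxygen, the blind forecast of 1.35 Å for H5-O9 at the transition state came out 0.04 Å too long, which counts as a hit. The forecast of 1.30 Å for H5-C5 came out 0.01 Å too short, which counts as a hit.

How far has each bond come at this point? In bond orders, the transition state has an H5-O9 bond order of 0.38, an H5-C5 bond order of 0.52 and a C1-Se4 bond order of 0.40. The bond between the two carbons has a C5-C1 bond order of 1.30. H5-O9 stands at 45% of its change in bond order, and H5-C5 stands at 46% of its change in bond order. The blind forecast that H5-C5 would be further along than H5-O9 at the transition state does not hold: at the transition state, H5-C5 and H5-O9 are about equally far along. Along the path H5-C5 and H5-O9 change together. C1-Se4 stands at 49% of its change in bond order at the transition state, and H5-O9, H5-C5 and C1-Se4 are about equally far along at the transition state. The transition state is central, and the path runs in one stage.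

Which motion carries the structure across the saddle point? The calculation finds a single imaginary frequency of 962i cm-1. H5-O9 makes up 54% of the stretching of the three forming and breaking bonds in the imaginary mode, and H5-C5 makes up 45% of the stretching of the three forming and breaking bonds in the imaginary mode. C1-Se4 makes up 0% of the stretching of the three forming and breaking bonds in the imaginary mode.

How high is the step, and where does it end? For the energies, the level is M06-2X/def2-TZVP//B3LYP-D3(BJ)/def2-SVP in the gas phase, the energies are given in free energy (low modes after Grimme, 1 M) and a barrier is counted from the minimum at the reactant end of the path, unless something else is named. The climb comes out as a barrier of 20.0 kcal/mol in free energy (low modes after Grimme, 1 M) above the minimum at the reactant end of the path at M06-2X/def2-TZVP//B3LYP-D3(BJ)/def2-SVP in the gas phase. The blind forecast of 21.0 kcal/mol for the barrier in free energy (low modes after Grimme, 1 M) above the minimum at the reactant end of the path at M06-2X/def2-TZVP//B3LYP-D3(BJ)/def2-SVP in the gas phase came out 1.0 kcal/mol too high, which counts as a hit. The step closes with a -9.3 kcal/mol reaction energy in free energy (low modes after Grimme, 1 M) between the minima at the two ends of the path at M06-2X/def2-TZVP//B3LYP-D3(BJ)/def2-SVP in the gas phase.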